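Which bonds change between which atoms in `C[C:9]1(C)[S:8][CH:4]=[CH:3][CH:1]=[C:6]1C=O>>C[C:9](C)=[C:6](C=O)/[CH:1]=[CH:3]\[CH:4]=[S:8]`, what barrier do two kinds of calculation give for this step, and what does that allow for a next step of its class? The saturated ring carbon C9 bears two methyl groups and is bonded to S8 and to C6, and its neighbour C6 bears a formyl group. S8 carries no substituent; its other ring bond goes to C4, which bears one hydrogen, as do C3 and C1. The step drawn here, read from left to right, is a six-electron ring opening of a 2H-thiopyran, in which the bond from sulfur to the saturated ring carbon breaks, to an open-chain thiocarbonyl compound with a cis middle double bond. The reactant has a ring of six atoms, C9, S8, C4, C3, C1 and C6, with double bonds drawn between C4 and C3 and between C1 and C6. S8-C9 breaks and the ring opens. C9-C6, C1-C3 and S8-C4 each rise to a double bond, while C6-C1 and C3-C4 each drop to a single bond. The product is an open chain: at one end C9 is an alkene carbon bearing its two methyl groups, and at the other end S8 has C4 as its one neighbour, as the sulfur of a thiocarbonyl group. The geometries come from B3LYP-D3(BJ)/def2-SVP; the barriers, electronic energies in the gas phase, count from the reactant at its lowest located minimum. At M06-2X/def2-TZVP this step's barrier is 29.7 kcal/mol, at ωB97M-V/def2-TZVP 30.5 kcal/mol: a move by +0.8 kcal/mol. In its class 290 steps are computed alike, median move +1.2 kcal/mol; the middle eight tenths reach from +0.8 kcal/mol to +1.4 kcal/mol: this step lies at the lower edge of that span. An estimate for a next step of the class computed alike: its barrier at M06-2X/def2-TZVP and the class's median on top, 0.4 kcal/mol either way, for the barrier at ωB97M-V/def2-TZVP; eight of ten or more of the counted steps bear that out. The bare distance between this step's two barriers is 0.8 kcal/mol; the median puts the sum at 30.9 kcal/mol, a distance of 0.4 kcal/mol: within the allowance. This step belongs to the 290 steps counted.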